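Look at the reactant with me, `CN(C)/[C:5](C)=[N:4]/[C:2](=[O:9])[NH:8]O`, and take stock of what surrounds the reacting atoms. C5 carries a methyl group and a dimethylamino group and is double-bonded to N4. N4 is joined to the carbonyl carbon C2, which bears O9 and the nitrogen N8. N8 in turn holds a hydrogen and a hydroxyl group.

Now the product, `CN(C)[C:5](C)([N:4]=[C:2]=[O:9])[NH:8]O`. What has moved? The hydroxyamino nitrogen has changed its partner: N8-C5 forms and N8-C2 breaks. As drawn, C5-N4 drops to a single bond and C2-N4 rises to a double bond, so an isocyanate group now hangs on C5. Which atoms close up at the saddle point? N8, C5, N4 and C2 make a four-membered ring there, while O9 stays outside it on C2.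

You need a convention at this point, and here it is: energies are given in electronic energy at B3LYP-D3(BJ)/def2-SVP in the gas phase, unless something else is named, and a barrier is counted from the minimum at the reactant end of the path. The saddle point and the minima on both sides were optimised at B3LYP-D3(BJ)/def2-SVP; each other level is a single point on those structures.

How high is the climb, and how does the number read under each other level? How does the reaction energy read?

For the climb, keeping the structures of the saddle point and of the minima on both sides as B3LYP-D3(BJ)/def2-SVP gave them, the barrier in electronic energy above the minimum at the reactant end of the path in the gas phase is 39.9 kcal/mol at B3LYP-D3(BJ)/def2-SVP, 42.2 kcal/mol at B3LYP/def2-SVP, 38.6 kcal/mol at M06-2X/def2-TZVP and 37.2 kcal/mol at ωB97M-V/def2-TZVP.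

Next, the two ends of the path. At the geometry's own level you get a reaction energy in electronic energy between the minima at the two ends of the path at B3LYP-D3(BJ)/def2-SVP in the gas phase that comes to 17.1 kcal/mol. With the dispersion term left out, the calculation finds a reaction energy in electronic energy between the minima at the two ends of the path at B3LYP/def2-SVP//B3LYP-D3(BJ)/def2-SVP in the gas phase that comes to 19.2 kcal/mol. The next level in line returns a reaction energy in electronic energy between the minima at the two ends of the path at M06-2X/def2-TZVP//B3LYP-D3(BJ)/def2-SVP in the gas phase that comes to 14.7 kcal/mol. The remaining one yields a reaction energy in electronic energy between the minima at the two ends of the path at ωB97M-V/def2-TZVP//B3LYP-D3(BJ)/def2-SVP in the gas phase that comes to 14.8 kcal/mol.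

What does the dispersion term do to the climb? Here, at B3LYP-D3(BJ)/def2-SVP, in electronic energy, the D3(BJ) dispersion term lowers the barrier, counted from the minimum at the reactant end of the path, by 2.3 kcal/mol.

And the shifts against the geometry's own level? For one, going from B3LYP-D3(BJ)/def2-SVP to M06-2X/def2-TZVP//B3LYP-D3(BJ)/def2-SVP, in electronic energy in the gas phase, lowers the barrier, counted from the minimum at the reactant end of the path, by 1.3 kcal/mol. For the other, going from B3LYP-D3(BJ)/def2-SVP to ωB97M-V/def2-TZVP//B3LYP-D3(BJ)/def2-SVP, in electronic energy in the gas phase, lowers the barrier, counted from the minimum at the reactant end of the path, by 2.8 kcal/mol.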